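In `Cl[c:2]1o[cH:5][cH:3][cH:6]1.Fc1cc(F)cc([CH:8]=[O:7])c1>>Fc1cc(F)cc([C@@H:8]2[C@@H:5]3O[C@@:2](Cl)([CH:6]=[CH:3]3)[O:7]2)c1`, how far have the two new bonds come at the transition state, and what does the step cost? The step drawn here, read from left to right, is a hetero-Diels-Alder reaction of a diene with a heterodienophile. Partner A is `Cl[c:2]1[cH:6][cH:3][cH:5]o1`, which bears C2, C3, C5 and C6, and partner B is `[O:7]=[CH:8]c1cc(F)cc(F)c1`, which bears O7 and C8.

In the drawn structures, C2 carries the chlorine and the ring oxygen, C5 carries a hydrogen beside that same ring oxygen, and C8 is the carbonyl carbon attached to the difluorophenyl ring. Two bonds form, C5-C8 and C2-O7. C8-O7 drops to a single bond, as do C5-C3 and C6-C2, while C3-C6 rises to a double bond. C2 and C5 become the bridgeheads of a bicyclic product. Does the path pass through an intermediate on the way? The path runs in one stage.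

What does the saddle point look like? It is an exo structure whose reacting atoms form a ring of six, with C5-C8 at 1.88 Å and C2-O7 at 1.96 Å at the transition state. The charges are IAO charges and the bond orders are of Wiberg's kind, in the IAO basis, at B3LYP-D3(BJ)/def2-SVP. How far has each new bond come? C5-C8 has covered 63% of the way to its product bond order at the transition state, and C2-O7 has covered 42% of the way to its product bond order. The bonds of the original framework include C3-C6 with a bond order of 1.64 and C8-O7 with a bond order of 1.32. Where between reactant and product does this structure lie? On average the two forming bonds stand at 52% of their change in bond order. This is a central transition state.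

Which partner gives electrons? The gap from the HOMO of partner A to the LUMO of partner B at B3LYP-D3(BJ)/def2-SVP, 3.9 eV, is smaller than the gap from the HOMO of partner B to the LUMO of partner A at B3LYP-D3(BJ)/def2-SVP, 7.4 eV. In partner B, O7 carries a charge of -0.38 e on O7 at the reactant end of the path and a charge of -0.48 e on O7 at the transition state. In partner A, C2 carries a charge of 0.14 e on C2 at the reactant end of the path and a charge of 0.28 e on C2 at the transition state.

What does it cost to bend both partners into shape, and how high is the barrier? Unless something else is named, barriers are counted from the separated molecules and given in free energy (low modes after Grimme, 1 atm), in the gas phase, at ωB97M-V/def2-TZVP//B3LYP-D3(BJ)/def2-SVP. In the calculation, the 30.2 kcal/mol of electronic energy to distort partner A, the 18.8 kcal/mol of electronic energy to distort partner B and the electronic interaction energy of -26.4 kcal/mol between them add up to the barrier of 22.6 kcal/mol in electronic energy above the separated molecules at B3LYP-D3(BJ)/def2-SVP in the gas phase. The computed structures give a barrier of 38.6 kcal/mol above the separated molecules, in free energy (low modes after Grimme, 1 atm) at ωB97M-V/def2-TZVP//B3LYP-D3(BJ)/def2-SVP in the gas phase. The computed step ends with a reaction energy of 18.0 kcal/mol between the separate, relaxed molecules of the two sides, in free energy (low modes after Grimme, 1 atm) at ωB97M-V/def2-TZVP//B3LYP-D3(BJ)/def2-SVP in the gas phase.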